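In `C[C@H]1[C@@H](C=O)[C@@H:9]2[N:8]=[N:3][C@@:6]1(C)[N:4]=[N:5]2>>C[C@H]1[C@@H](C=O)[CH:9]=[N:8][N:3]=[C:6]1C.[N:5]#[N:4]` two bonds have to be broken, C6-N4 and N5-C9, and no bond forms between atoms that are unbonded in the reactant. The reactant `C[C@H]1[C@@H](C=O)[C@H:9]2[N:5]=[N:4][C@:6]1(C)[N:3]=[N:8]2` is a bicyclic cage with C6 and C9 as bridgeheads, joined by three bridges of two atoms each: the doubly bonded pair N3 and N8, the doubly bonded pair N4 and N5, and two ring carbons, one bearing a methyl group and the other a formyl group. C6 carries a second methyl group and C9 a hydrogen. Breaking C6-N4 and N5-C9 cuts out the bridge of N4 and N5 as one unit. That unit leaves as `[N:5]#[N:4]`, so N4-N5, a double bond as drawn, ends as a triple bond. What remains is `C[C:6]1=[N:3][N:8]=[CH:9][C@H](C=O)[C@@H]1C`, a single ring of six atoms: C6, N3, N8, C9 and the two substituted carbons. C6 and C9 have each lost a neighbour, and their valences are made up inside this ring. C6-N3 rises to a double bond, C9-N8 rises to a double bond, and N8-N3 drops to a single bond. Counting bonding pairs among C6, N4, N5, C9, N8 and N3 gives eight on each side of the arrow, so the step redistributes pairs around a closed loop, which is a ring of six atoms in the reactant. The formyl group and the two-carbon bridge stand outside the list of changing bonds, and both of its carbons remain stereocentres, whereas C6 and C9 cease to be stereocentres. How high is the barrier to this one step? Energies are electronic, at B3LYP-D3(BJ)/def2-SVP; the barrier is counted from the minimum at the reactant end of the path; each number in a solvent rests on single points at the gas-phase geometries and is set against the gas phase; 0.5 kcal/mol or less counts as about the same. For this step the calculation finds a barrier of 10.8 kcal/mol in the gas phase. With the conductor-like model, acetonitrile lowers the barrier by 0.2 kcal/mol; toluene leaves it unchanged to the tenth of a kcal/mol: both count as about the same as in the gas phase. With SMD, acetonitrile raises the barrier by 0.1 kcal/mol; toluene raises it by 0.1 kcal/mol: both count as about the same as in the gas phase. For each solvent the two continuum models, the conductor-like one and SMD, give barriers within 0.5 kcal/mol of each other. The charges are IAO charges. The labelled atoms are the bridgehead carbons C6 and C9 and the four nitrogens N3, N4, N5 and N8; at them C6-N4 and N5-C9 break, C6-N3 and C9-N8 rise to double bonds, N8-N3 drops to a single bond, and N4-N5 becomes a triple bond. The labelled atoms bear about as much charge, whatever its sign, at the transition state as at the reactant end of the path. Of every 100 steps computed alike whose labelled atoms bear about as much charge, signs aside, at the transition state, acetonitrile in the conductor-like model lowers the barrier in 48, leaves it about the same in 35 and raises it in 17: this step is one of the 35 with about the same barrier; in SMD acetonitrile leaves this step's barrier about the same.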